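I start at the reactant end and read what is drawn: `CC[C:7](=[O:3])[C@@:6]([O-:8])([OH:9])[CH2:2]C>>CC[C@@:7]([O-:3])([C:6](=[O:8])[OH:9])[CH2:2]C`. The step drawn here, read from left to right, is a 1,2-shift of a carbon group in the hydroxide adduct of an aliphatic 1,2-diketone, the migration step of the benzilic acid rearrangement.

Now the left side, atom by atom. C7 is a carbonyl carbon. It carries O3 as its double-bonded oxygen, and it carries an ethyl group. C6 is its neighbour. C6 has four single bonds: to C7, to O8, to O9 and to C2. O8 bears the formal negative charge. O9 is a hydroxyl oxygen. C2 is the methylene carbon of a second ethyl group. That is the reactant, and I am sure of it.

Now the right side. C2 is bonded to C7. C7 now holds two ethyl groups, O3 and C6. O3 bears the formal negative charge. C6 is the carbon of a carboxylic acid group, with O8 as its double-bonded oxygen and O9 as its hydroxyl. The hydrogen on O9 stays where it is drawn.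

I do the bookkeeping. Two bonds are at stake. C2-C7 forms. C6-C2 breaks. The ethyl group travels with C2, from C6 to C7. C7-O3 drops to a single bond. O8-C6 rises to a double bond. C7 has three neighbours on the left and four on the right. C6 has four on the left and three on the right. The formal charge passes from O8 to O3. The drawing is settled.

Numbers need terms. Here, energies are given in electronic energy at B3LYP-D3(BJ)/ma-def2-SVP (with p functions on hydrogen) in a conductor-like polarizable continuum model of water, unless something else is named, and a barrier is counted from the minimum at the reactant end of the path; the geometries were optimised in that medium too. For the bonds, the bond orders are of Wiberg's kind, in the IAO basis.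

I look at C2 and its distances to C6 and C7. 3% into the stretch of the path in which the bonds change, the electronic energy at B3LYP-D3(BJ)/ma-def2-SVP (with p functions on hydrogen) in a conductor-like polarizable continuum model of water stands at 6.0 kcal/mol above the minimum at the reactant end of the path; C2-C7 is 2.33 Å long (bond order 0.04), C6-C2 is 1.61 Å long (0.87).

Where does the transition state lie? The transition state lies at 44% of the stretch of the path in which the bonds change.

How far have the bond changes come there? Judged by how far the bond changes have come at the transition state, 46% on average (under 40% early, over 60% late), the transition state is central; the per cent of the stretch says where it lies on the way, which is another measure.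

How high is it? The calculation finds a barrier in electronic energy above the minimum at the reactant end of the path at B3LYP-D3(BJ)/ma-def2-SVP (with p functions on hydrogen) in a conductor-like polarizable continuum model of water that comes to 19.8 kcal/mol. Right beside it stands a barrier in electronic energy above the minimum at the reactant end of the path at ωB97M-V/def2-TZVP//B3LYP-D3(BJ)/ma-def2-SVP (with p functions on hydrogen) in a conductor-like polarizable continuum model of water that comes to 22.4 kcal/mol.

Along the path the bonds change in one stage.

I turn again to C2 and its two partners, C6 and C7. 74% into the stretch of the path in which the bonds change, the electronic energy at B3LYP-D3(BJ)/ma-def2-SVP (with p functions on hydrogen) in a conductor-like polarizable continuum model of water stands at 12.5 kcal/mol above the minimum at the reactant end of the path; C2-C7 is 1.91 Å long (bond order 0.66), C6-C2 is 2.28 Å long (0.11).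

The point at 74% of that stretch is not the path's end: its energy stands 17.6 kcal/mol above the minimum at the product end of the path. The calculation gives a reaction energy of -5.1 kcal/mol in electronic energy between the minima at the two ends of the path at B3LYP-D3(BJ)/ma-def2-SVP (with p functions on hydrogen) in a conductor-like polarizable continuum model of water.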